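In `O=C1[O:4][CH2:9][C@@:1]12C[O:7]2>>O=C1[O:4][C:1]12C[O:7][CH2:9]2`, a carbonyl group stands next to two of the reacting atoms: its carbon is bonded to both C1 and O4. The steps classed with this one are steps that start from one molecule, taken from two public data sets and computed anew; they share one pattern of bonds with it: two carbon-oxygen bonds form and two carbon-oxygen bonds break. Membership goes by the changing bonds and by which of them share an atom, not by what else the molecule bears; the largest member has 9 non-hydrogen atoms.

The reactant is a spiro compound with C1 as the shared atom, and C1 bears no hydrogen. One ring is a four-membered lactone, made up of the carbonyl carbon, O4, the methylene C9 and C1. The other ring is an epoxide, made up of C1, O7 and a second methylene carbon. On the lactone side, O4-C9 breaks and O4-C1 forms. On the epoxide side, C1-O7 breaks and C9-O7 forms. At the saddle point, C1, O4, C9 and O7 form a ring of four atoms. New in the product, `O=C1[O:4][C:1]12C[O:7][CH2:9]2`, are two rings that share C1: a three-membered lactone of the carbonyl carbon, O4 and C1, and an oxetane of C1, C9, O7 and the second methylene carbon. C1 now bears O4 in place of O7, and the methylene C9 now bears O7 in place of O4.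

Both barriers are electronic energies in the gas phase, counted from the minimum at the reactant end of the path, on geometries from B3LYP-D3(BJ)/def2-SVP. 66.4 kcal/mol at B3LYP/def2-SVP, 65.9 kcal/mol at B3LYP-D3(BJ)/def2-SVP: this step's barrier moves by -0.5 kcal/mol between the two. The class's own record, 127 steps computed alike: a median move of -0.3 kcal/mol, eight of ten from -0.6 kcal/mol to 0.0 kcal/mol: this step lies inside that span. In the median the class hardly moves, by -0.3 kcal/mol: what matters is the allowance; for a next step of this class computed alike, add the class's median to its barrier at B3LYP/def2-SVP and allow 0.3 kcal/mol either way for the barrier at B3LYP-D3(BJ)/def2-SVP: of the steps counted, eight of ten or more bear that out. This step's own barriers, 66.4 kcal/mol at B3LYP/def2-SVP and 65.9 kcal/mol at B3LYP-D3(BJ)/def2-SVP, differ by 0.5 kcal/mol; the sum with the median, 66.1 kcal/mol, is 0.2 kcal/mol off, within the allowance. This step is itself among the 127 steps counted.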